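What can be read off the drawings before any number is asked for? The acid `C[C:5](=[O:9])O` has a carbonyl carbon, C5, that bears a methyl group and a hydroxyl group and is double-bonded to O9. The second partner, `C/[CH:7]=[CH:2]/N`, has a carbon-carbon double bond: C2 carries the amino group and C7 carries a methyl group. The product `C[CH:7]1[O:9][C:5](C)(O)[CH:2]1N` is a ring of four atoms, one of them oxygen. To get there, C5-C2 forms and O9-C7 forms. C2-C7 drops to a single bond, and C5-O9 drops to a single bond as well.

What would one expect from that alone? The forecaster reasoned that the nitrogen pushes electron density onto C7, so that C7 should be the nucleophilic carbon. It reasoned that the natural pairing would join C7 to C5, whereas the given bond joins C5 to C2. The forecaster concluded that no charge-separated intermediate of low energy could help. The two bonds should therefore close in a single event through a four-centre arrangement, without any plateau. It judged this arrangement to be a difficult one and expected the barrier to be high. The forecaster thought that the carbon-carbon bond would move before the oxygen-carbon bond, since C5 was thought to be the truly electrophilic centre. The saddle point should lie midway between the two ends.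

Before any energy can be weighed, its convention has to be known: the level is B3LYP-D3(BJ)/def2-SVP in the gas phase and the energies are given in electronic energy, unless something else is named; a barrier is counted from the complex of the two partners. The same holds for the measures of bonding: bond orders are Wiberg bond orders in the IAO basis and charges are IAO charges.

How high is the top of the path? The calculation gives a barrier in electronic energy above the complex of the two partners at B3LYP-D3(BJ)/def2-SVP in the gas phase that comes to 69.5 kcal/mol. On the same geometries, a second method yields a barrier in electronic energy above the complex of the two partners at ωB97M-V/def2-TZVP//B3LYP-D3(BJ)/def2-SVP in the gas phase that comes to 68.2 kcal/mol. On the height, the blind forecast of 40.0 kcal/mol for the barrier in electronic energy above the complex of the two partners at B3LYP-D3(BJ)/def2-SVP in the gas phase came out 29.5 kcal/mol too low.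

Where on the path does that top lie? The transition state lies at 42% of the stretch of the path in which the bonds change. As to its position, the blind forecast that the transition state would be central holds: judged by how far the bond changes have come, the transition state is central.

How do the two new bonds of the ring stand just past that point? In the calculation, 48% into the stretch of the path in which the bonds change, the electronic energy at B3LYP-D3(BJ)/def2-SVP in the gas phase stands at 68.5 kcal/mol above the complex of the two partners; C5-C2 is 1.87 Å long (bond order 0.57), O9-C7 is 2.03 Å long (0.40). The next thing to know is how the two compare at the saddle point itself: at the transition state, O9-C7 is less advanced than C5-C2. Does that fix a sequence for the whole path? The blind forecast that C5-C2 would change before O9-C7 along the path has the numbers leaning in its favour: they put C5-C2 ahead, though not by enough on every measure for a firm call.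

What remains to look at is the product end, where the ring atoms stand near their final distances: 97% into the stretch of the path in which the bonds change, the electronic energy at B3LYP-D3(BJ)/def2-SVP in the gas phase stands at 29.4 kcal/mol above the complex of the two partners; C5-C2 is 1.60 Å long (bond order 0.89), O9-C7 is 1.65 Å long (0.84). Is there any resting place between the two ends? The blind forecast that the path would run in one stage holds: the path runs in one stage.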